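Let us start with what the forecaster could see, and what not. It had the two drawn structures, the product, the bonds that change, and what was asked. It had no number of the calculation. You are in the same position for the next few minutes, so look at the drawings with me.

Partner A is `C[c:4]1[n:10][n:5][cH:2][n:8][n:11]1`, which bears C2, C4, N5, N8, N10 and N11, and partner B is `[CH:7]#[C:9]C(F)(F)F`, which bears C7 and C9. The whole step is `C[c:4]1[n:10][n:5][cH:2][n:8][n:11]1.FC(F)(F)[C:9]#[CH:7]>>C[C@:4]12[N:10]=[N:5][C@H:2]([N:8]=[N:11]1)[C:9](C(F)(F)F)=[CH:7]2`. What can you read off the drawing? Partner A is a six-membered ring with four nitrogens and two carbons. C4 carries a methyl group and C2 carries a hydrogen. Partner B is an alkyne. C9 carries the trifluoromethyl group and C7 carries a hydrogen. In the product two new carbon-carbon bonds appear: C4-C7 forms, and C2-C9 forms. The ring carbons thereby become bridgeheads of a bicycle. The alkyne C7-C9 is drawn as a double bond in the product.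

How did the forecaster go from there to a barrier? The forecaster reasoned that the ring would pair best with an alkyne that gives electron density readily. It thought that the trifluoromethyl group would pull density out of the triple bond and should make the alkyne a poorer giver. The forecaster argued that this mismatch would push the barrier up. It expected a further cost from building the bridged bicycle and from disturbing the ring's cyclic bonding. The forecaster held that the methyl group on C4 would slightly deactivate that carbon.

And the two new bonds? The forecaster pictured C7 as the alkyne end with greater giving character, and it pictured C9 as depleted, which is probably mistaken, since a trifluoromethyl group usually makes the far carbon, here C7, the electron-poor end. It thought that C2 would be the ring carbon hungrier for electrons. The forecaster concluded that these preferences would partly cancel, since the product joins C2 to C9 and C4 to C7. It still expected C4-C7 to be the shorter contact at the saddle point and C2-C9 the longer one. On the position, the forecaster reasoned that the cost it foresaw should place the transition state midway along the path.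

Now to the calculation, geometry first. The saddle point it locates has C4-C7 at 2.22 Å and C2-C9 at 2.18 Å at the transition state. For comparison, the end of the path shows C4-C7 measuring 1.48 Å at the product end of the path and C2-C9 measuring 1.48 Å. Which of the two contacts is the longer one at the saddle point? The calculation finds that C4-C7 at the transition state, 2.22 Å, is longer than C2-C9, 2.18 Å.

How far has the bonding gone there? A word on definitions: the charges are IAO charges and the bond orders are of Wiberg's kind, in the IAO basis, at B3LYP-D3(BJ)/def2-SVP. By that count, the bond order of C4-C7 at the transition state, 0.29, and that of C2-C9, 0.30, are about the same. The calculation also finds that the two forming bonds have made 29% of their change in bond order on average at the transition state. The alkyne itself shows a C7-C9 bond order of 2.50. Inside the ring the calculation gives an N11-N8 bond order of 1.59 and a C4-N11 bond order of 1.24. As for the shape of the path, along the path the bonds change in one stage.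

Does charge pass between the partners? The calculation gives a net charge of -0.02 e on partner A at the transition state. On the orbitals, the gap from the HOMO of partner A to the LUMO of partner B at B3LYP-D3(BJ)/def2-SVP, 6.2 eV, is larger than the gap from the HOMO of partner B to the LUMO of partner A at B3LYP-D3(BJ)/def2-SVP, 5.9 eV.

Now you need an energy, and with it a convention: energies are given in electronic energy at ωB97M-V/def2-TZVP//B3LYP-D3(BJ)/def2-SVP in the gas phase, unless something else is named, and a barrier is counted from the complex of the two partners. The calculation gives a 20.6 kcal/mol barrier in electronic energy above the complex of the two partners at ωB97M-V/def2-TZVP//B3LYP-D3(BJ)/def2-SVP in the gas phase. What do other functionals make of it? Here the same saddle point gives a barrier in electronic energy above the complex of the two partners in the gas phase of 18.4 kcal/mol at B3LYP-D3(BJ)/def2-SVP, 20.2 kcal/mol at M06-2X/def2-TZVP, 15.1 kcal/mol at PBE0-D3(BJ)/def2-SVP, 20.0 kcal/mol at ωB97M-V/def2-SVP and 20.6 kcal/mol at ωB97M-V/def2-TZVP. The far side of the path lies at a reaction energy of -42.2 kcal/mol in electronic energy between the minima at the two ends of the path at ωB97M-V/def2-TZVP//B3LYP-D3(BJ)/def2-SVP in the gas phase.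

That leaves the guesses, one at a time. On the height of the climb, the blind forecast of 26.0 kcal/mol for the barrier in electronic energy above the complex of the two partners at ωB97M-V/def2-TZVP//B3LYP-D3(BJ)/def2-SVP in the gas phase came out 5.4 kcal/mol too high. On where the saddle point lies along the path, the blind forecast that the transition state would be central does not hold: the saddle point is early. On the contact at the methyl-bearing carbon, the blind forecast of 2.18 Å for C4-C7 at the transition state came out 0.04 Å too short, which counts as a hit. On the contact at the carbon that bears the trifluoromethyl group, the forecast of 2.28 Å for C2-C9 came out 0.10 Å too long, which counts as a hit.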